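What barrier does the calculation give for the step `C=[C:6](C)[CH2:2][N:5](C)[CH:3]=O>>C[N:5]=[CH2:2].C=[C:6](C)[CH:3]=O`, and where does this step stand among the steps of its class? The reactant `C=[C:6](C)[CH2:2][N:5](C)[CH:3]=O` is a formamide: N5 carries a methyl group and the formyl carbon C3, which bears one hydrogen and a doubly bonded oxygen, and N5 is also bonded to the methylene carbon C2. C2 is bonded to C6, an alkene carbon that carries a methyl group and a terminal methylene. This step is classed by the bonds that change in it: a carbon-carbon bond forms, a carbon-carbon bond breaks, a carbon-nitrogen bond breaks and a carbon-nitrogen single bond becomes a double bond; the other members are steps that start from one molecule, taken from two public data sets and computed anew, that share this pattern. Membership goes by the changing bonds and by which of them share an atom, not by what else the molecule bears; the largest member has 10 non-hydrogen atoms. One molecule enters the step and two leave it. Two bonds break: C2-C6 and N5-C3. At the saddle point the reacting atoms C2, C6, C3 and N5 form a ring of four atoms. C2-N5 rises to a double bond in the imine `[CH2:2]=[N:5]C`, where C2 is a methylene end and N5 bears its methyl group. C6-C3 forms, and the other product is methacrolein `C=[C:6](C)[CH:3]=O`, an aldehyde whose carbonyl carbon C3 is now bonded to the alkene carbon C6. Electronic energies in the gas phase, barriers from the minimum at the reactant end of the path; both levels on geometries from B3LYP-D3(BJ)/def2-SVP. +3.0 kcal/mol: by so much this step's barrier moves from B3LYP-D3(BJ)/def2-SVP, 95.5 kcal/mol, to ωB97M-V/def2-TZVP, 98.5 kcal/mol. Among the 162 steps of its class computed alike the median move is +2.0 kcal/mol; between -2.4 kcal/mol and +4.5 kcal/mol lie eight of ten: this step lies inside that span. The class's median move, +2.0 kcal/mol, is smaller than the allowance, so it is the allowance that counts; what carries over to a next step computed alike is the barrier at B3LYP-D3(BJ)/def2-SVP plus the class's median, with an allowance of 4.4 kcal/mol, as an estimate of the barrier at ωB97M-V/def2-TZVP: in the class itself that held for eight of ten or more of the steps. With nothing added this step's barrier at B3LYP-D3(BJ)/def2-SVP lies 3.0 kcal/mol from the one at ωB97M-V/def2-TZVP; the class's median brings it to 97.5 kcal/mol, which is 1.0 kcal/mol off: within the allowance. This step belongs to the 162 steps counted.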